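Which groups sit on the reacting atoms of the step drawn as `O=[c:4]1[o:7][c:9](-c2ccccc2)[n:1][n:3]1-c1cccc(Cl)c1>>O=[C:4]=[O:7].Clc1cccc([N-:3][N+:1]#[C:9]c2ccccc2)c1`?

The step drawn here, read from left to right, is a loss of carbon dioxide from a 1,3,4-oxadiazol-2(3H)-one to a nitrile imine.

What is the skeleton of the reactant? The molecule `O=c1oc(-c2ccccc2)nn1-c1cccc(Cl)c1` is built on a five-membered ring of two carbons, two nitrogens and one oxygen, and it has no formal charges.

What stands on each ring atom? C4 is bonded to O7 and N3 and carries the exocyclic oxygen of a carbonyl group. C9 is bonded to O7 and N1 and bears an unsubstituted phenyl group. N3 is bonded to N1 and C4 and bears a phenyl ring with a chlorine at the meta position. N1 carries no substituent.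

Which bonds break? Two bonds break, C9-O7 and N3-C4, and these two cuts open the ring into two fragments.

What are the two fragments? One holds C4, O7 and the carbonyl oxygen: this is carbon dioxide, `O=[C:4]=[O:7]`, in which C4-O7 is drawn as a double bond. The other is the nitrile imine `Clc1cccc([N-:3][N+:1]#[C:9]c2ccccc2)c1`, an open chain of N3, N1 and C9. In that chain C9-N1 is drawn as a triple bond, N1 has a formal positive charge and N3 has a formal negative charge.

The barriers told here are electronic energies, all at B3LYP-D3(BJ)/def2-SVP; a barrier is counted from the reactant at its lowest located minimum; the structures are the gas-phase ones throughout, and a solvent model is laid on them in single-point calculations. This step's barrier is 50.8 kcal/mol in a conductor-like polarizable continuum model of acetonitrile and 51.1 kcal/mol in the SMD (solvation model based on density) continuum model of acetonitrile; that makes a shift of +0.3 kcal/mol. Across the 111 steps counted in this class, the barrier shifts by a median of +0.5 kcal/mol, in eight of ten steps by +0.2 kcal/mol to +0.8 kcal/mol; this step belongs to those counted and lies within that span. Where a further step of this class comes in, the class's rule gives that step's barrier in the SMD model of acetonitrile as the one in the conductor-like model of acetonitrile plus 0.5 kcal/mol, the margin being 0.3 kcal/mol, the span's greatest distance from the median; what the margin covers is the shift's spread among the counted steps, not a model's error; more than half of the median shift is margin here (0.3 kcal/mol of 0.5 kcal/mol): the direction carries to a further step, the size much less so. On the present step 50.8 kcal/mol plus 0.5 kcal/mol comes out at 51.3 kcal/mol, while the SMD model of acetonitrile gives 51.1 kcal/mol; the two lie 0.2 kcal/mol apart, inside the margin; without the 0.5 kcal/mol of the rule the gap is 0.3 kcal/mol.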